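Start with what sits where. In `[CH2:6]=[CH:9][CH:5]=[O:2]` the oxygen O2 is double-bonded to C5, C5 carries C9, and C9 is double-bonded to the methylene end C6. In `Clc1ccc([CH:7]=[CH2:3])cc1` the ring carrying chlorine sits on C7, and C3 is the plain methylene end of the alkene. The step as drawn is `[CH2:6]=[CH:9][CH:5]=[O:2].Clc1ccc([CH:7]=[CH2:3])cc1>>Clc1ccc([C@@H:7]2[CH2:6][CH:9]=[CH:5][O:2][CH2:3]2)cc1`.

The step drawn here, read from left to right, is a hetero-Diels-Alder reaction of a heterodiene with an alkene.

Two bonds form: C6-C7 and O2-C3. C9-C5 rises to a double bond, C6-C9 drops to a single bond, C5-O2 drops to a single bond and C7-C3 drops to a single bond. The drawn product has a six-membered ring with one oxygen in it.

From the structures one would expect C6-C7 to form ahead of O2-C3. The forecaster reasoned that the carbon-carbon pair would be the better match. The forecaster mistakenly thought the ring on C7 should spread the charge that develops as that bond tightens; bonding first at C7 would leave the alkene's charge on C3, out of conjugation with the ring. The oxygen should catch up past the saddle point, and no separate intermediate should appear, so the forecaster expected a path in one stage. The forecaster thought neither partner was more than weakly activated, and it expected the barrier to reflect that. The forecaster judged that the forming carbon-carbon bond would already have come a good way at the saddle point, and it concluded that the transition state would be central.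

Now the calculation. Energies are given in electronic energy at B3LYP-D3(BJ)/def2-SVP in the gas phase and a barrier is counted from the complex of the two partners, unless something else is named. By bond order is meant the Wiberg bond order in the IAO basis, by charge the IAO charge.

Look at C6 and C7, and at O2 and C3: once 2% of the stretch of the path in which the bonds change lies behind, the electronic energy at B3LYP-D3(BJ)/def2-SVP in the gas phase has come to 9.1 kcal/mol above the complex of the two partners; C6-C7 measures 2.66 Å (bond order 0.05), O2-C3 measures 2.46 Å (0.06).

Where does the transition state lie? The transition state is reached at 52% of the stretch of the path in which the bonds change. The blind forecast that the transition state would be central holds: judged by how far the bond changes have come at the transition state, 42% on average (under 40% early, over 60% late), the transition state is central; the per cent of the stretch says where it lies on the way, which is another measure.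

How high is the top? One value is a 27.9 kcal/mol barrier above the complex of the two partners, in electronic energy at ωB97M-V/def2-TZVP//B3LYP-D3(BJ)/def2-SVP in the gas phase. The path itself carries a 23.4 kcal/mol barrier above the complex of the two partners, in electronic energy at B3LYP-D3(BJ)/def2-SVP in the gas phase. The blind forecast of 22.0 kcal/mol for the barrier in electronic energy above the complex of the two partners at B3LYP-D3(BJ)/def2-SVP in the gas phase proved 1.4 kcal/mol too low, which counts as a hit.

Do the two new bonds change together or one after the other? The blind forecast that C6-C7 would change before O2-C3 along the path does not hold: along the path C6-C7 and O2-C3 change together. At the saddle point, C6-C7 and O2-C3 are about equally far along at the transition state. C6-C7 is half changed at 57% of the stretch of the path in which the bonds change, and O2-C3 is half changed at 57% of that stretch.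

The blind forecast that the path would run in one stage holds: the path has a single stage.

Look again at C6 and C7, and at O2 and C3: once 97% of the stretch of the path in which the bonds change lies behind, the electronic energy at B3LYP-D3(BJ)/def2-SVP in the gas phase has come to 7.7 kcal/mol below the complex of the two partners; C6-C7 measures 1.66 Å (bond order 0.92), O2-C3 measures 1.56 Å (0.88).

The path goes on beyond the point at 97% of that stretch: the energy there is still 15.2 kcal/mol above the minimum at the product end of the path. The step comes out with a reaction energy of -22.9 kcal/mol between the minima at the two ends of the path, in electronic energy at B3LYP-D3(BJ)/def2-SVP in the gas phase.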